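The groups at the reacting atoms can be read off the drawing of the step, `O=[C:4]=[CH:8]C(F)(F)F.CC(C)(C)OC[CH:5]=[O:1]>>CC(C)(C)OC[C@@H:5]1[C@@H:8](C(F)(F)F)[C:4](=O)[O:1]1`. In the ketene `O=[C:4]=[CH:8]C(F)(F)F`, C8 carries one hydrogen and a trifluoromethyl group, and its remaining bond runs to C4 as a double bond. C4 stands between C8 and an unlabelled oxygen, with a double bond to each, and it bears no further substituent. The fluorines lie one carbon away from C8, on the trifluoromethyl carbon. In the aldehyde `CC(C)(C)OC[CH:5]=[O:1]`, C5 carries one hydrogen, a double bond to O1 and a methylene group. That methylene group is joined to an ether oxygen, and the ether oxygen is joined to a tert-butyl group. The ether oxygen therefore stands two bonds from C5, with the tert-butyl group on its other side. O1 carries nothing beyond its double bond to C5. As drawn, from left to right, this step is a [2+2] cycloaddition of a ketene with a carbonyl compound to a beta-lactone.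

Each reactant brings two labelled atoms into the new skeleton: C4 and C8 from the ketene, C5 and O1 from the aldehyde. Two bonds form between the partners. C8-C5 forms, a new bond from the carbon bearing the trifluoromethyl group to the aldehyde carbon. C4-O1 forms, a new bond from the carbon bearing the unlabelled oxygen to the aldehyde oxygen. C8-C4 drops to a single bond. C5-O1 drops to a single bond. Every atom of both reactants reappears in the product, `CC(C)(C)OC[C@@H:5]1[C@@H:8](C(F)(F)F)[C:4](=O)[O:1]1`. The product as drawn contains a four-membered ring of three carbons and one oxygen. Around that ring run O1, C4, C8 and C5 in turn. The unlabelled oxygen remains on C4 as the carbonyl oxygen of the lactone. C8 keeps its hydrogen and its trifluoromethyl group, and C5 keeps its hydrogen and the methylene group with the ether behind it. The two substituents thus stand on neighbouring ring carbons, and both C5 and C8 are drawn with a defined configuration.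

A bond's progress is the share made of its change in Wiberg bond order from end to end of the path; the energies, electronic, in the gas phase, at B3LYP-D3(BJ)/def2-SVP, count from the complex of the two partners. 26.6 kcal/mol up to the saddle point, -26.5 kcal/mol from end to end of the path. At the saddle point C8-C5 measures 2.35 Å (bond order 0.33) and C4-O1 measures 1.61 Å (bond order 0.62). There the two forming bonds have come 45% of their way on the mean; in its class, 342 steps computed alike, the median is 34% and eight of ten lie between 29% and 41%: this step lies over the upper end of that span. These steps split at their median reaction energy, -30.7 kcal/mol: the more downhill half has its saddle points at a median of 32%, the other half at 36%: 4 points apart, the more downhill half the less far along, but step by step the tie is weak (a correlation of +0.33 between reaction energy and progress; under +0.50): in this class the two halves do not part clearly; this step is of the less downhill half. Three classes, computed alike and ordered by their median reaction energies, each with that median and, behind it, the median of how far the bonds have come at its saddle points: a 1,3-dipolar cycloaddition of a diazo compound to an alkyne, 233 steps: -44.0 kcal/mol, 27%; this step's class, 342 steps: -30.7 kcal/mol, 34%; a 1,3-dipolar cycloaddition of nitrous oxide to an alkene, 71 steps: +0.9 kcal/mol, 42%. A next step of this step's class has 7 points to allow for around the class's median: eight of ten or more of its steps keep within that. At the more reliable ωB97M-V/def2-TZVP the median reaction energy for the 1,3-dipolar cycloaddition of nitrous oxide to an alkene would be about -5 kcal/mol in place of +0.9 kcal/mol, so over half of the steps counted for it are downhill, not uphill.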